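`O=[C:2]=[C:5](F)F.FC(F)(F)[C:1]#[CH:7]`

Take the two bonds you have to make, C5-C1 and C2-C7, and find them in the reaction as drawn: `O=[C:2]=[C:5](F)F.FC(F)(F)[C:1]#[CH:7]>>O=[C:2]1[C:5](F)(F)[C:1](C(F)(F)F)=[CH:7]1`. The step drawn here, read from left to right, is a [2+2] cycloaddition of a ketene with an alkyne to a cyclobutenone. What do you have on the left? Two molecules. One is the ketene, with C2 joined to C5 by a double bond. The other is the alkyne, with C1 and C7 joined by a triple bond. What do you have on the right? One molecule, the cyclobutenone, and it holds a four-membered ring. Its ring atoms are the two ketene carbons and the two alkyne carbons. Now, what is gone? No bond breaks outright, and the losses lie in two multiple bonds. C5-C2 drops to a single bond. C7-C1, triple on the left, is drawn double on the right. What sits at the reacting atoms? C2 bears the oxygen through a double bond, and C5 bears two fluorine atoms. C1 bears the trifluoromethyl group, and C7 bears one hydrogen. Which end of the alkyne meets which end of the ketene? As drawn, the carbon with the two fluorine atoms meets the carbon with the trifluoromethyl group, and the carbon with the oxygen meets the carbon with the hydrogen. A reaction energy here is the product side's energy less the reactant side's, taken between the separate, relaxed molecules of the two sides; in this class two molecules become one; energies, geometries and harmonic frequencies alike come from B3LYP-D3(BJ)/def2-SVP, gas phase. For this step the calculation gives a reaction energy of -73.4 kcal/mol in electronic energy and of -69.3 kcal/mol with zero-point energy: its correction is +4.1 kcal/mol. The correction is a change in zero-point energy, the energy that every vibration keeps even at absolute zero: one molecule made from two has more vibrations than the two had together. Whatever the class, over 22,029 computed steps in which two molecules become one, the largest with 28 non-hydrogen atoms, the correction has a median of +4.5 kcal/mol, and four in five lie between +3.4 kcal/mol and +5.6 kcal/mol; for a step whose class is not counted, that gives: electronic reaction energy plus 4.5 kcal/mol, margin 1.1 kcal/mol. That count is mostly of cycloadditions, though, and a whole class of any kind can lie outside its margin. In this one class 76 steps are counted: median correction +4.0 kcal/mol, four fifths of them between +3.5 kcal/mol and +5.2 kcal/mol; this step's own correction lies inside that range. On a further step of the class the estimate of the reaction energy with zero-point energy is its electronic reaction energy plus 4.0 kcal/mol, give or take 1.2 kcal/mol, as far as that range reaches from the median; it is the correction's spread that the margin measures: how accurate the reaction energy is at this level is another matter. Here the rule by the count of molecules yields -68.9 kcal/mol and the calculation -69.3 kcal/mol: a gap of 0.4 kcal/mol, inside that rule's margin of 1.1 kcal/mol. By the class's median, -73.4 kcal/mol plus 4.0 kcal/mol, the estimate for this step is -69.4 kcal/mol: a gap of 0.1 kcal/mol to the computed -69.3 kcal/mol, inside the class's margin of 1.2 kcal/mol; of the two the class's rule lands nearer.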